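The forecaster could see the two drawn structures, the bonds that change, and the method and medium. It saw no energy, no distance and no bond order. The starting material is `C/[CH:1]=[CH:8]/[C:4](O)=[C:7]=N`, an open chain that runs from C1 through C8 and C4 to C7. C1 carries a methyl group, C4 carries a hydroxyl group, and C7 is doubly bonded to a nitrogen at the end of the chain. The product is `[H]/N=[C:7]1\[C:4](O)=[CH:8][CH:1]1C`, a ring of four carbon atoms with the carbon-nitrogen double bond outside the ring. As drawn, C1-C7 forms and no bond breaks. C4-C7 drops to a single bond, C4-C8 rises to a double bond, and C8-C1 drops to a single bond.

The forecaster reasoned that this is a four-electron ring closure of the chain. It thought that C7 should readily accept a bond from C1. The forecaster argued that the hydroxyl group on C4 would feed electron density into the chain, and that this would make C1 a better partner for C7, though the second claim is probably mistaken, since that group donates by resonance to C7 rather than to C1. The methyl group on C1 was thought to count for roughly nothing either way. Against these expected helps the forecaster assumed a cost for building so small a ring, and it reasoned that both chain ends would have to twist out of conjugation before the bond could take shape. It judged that closures of this kind should have a typical barrier, and it expected the hydroxyl group to take something off that value. The forecaster reasoned that two pi bonds would be traded for one sigma bond, so the energy gain was expected to be small. It concluded that the saddle point should therefore lie near the middle of the path. For the forming bond the forecaster assumed a length typical of four-membered closures at the saddle point.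

Now the calculation, beginning with geometry. The reacting atoms form a ring of four atoms at the saddle point, and the optimised structure has C1-C7 measuring 2.16 Å at the transition state. The forecast of 2.15 Å for C1-C7 was 0.01 Å too short, which counts as a hit. At the end of the closure the calculation finds C1-C7 measuring 1.54 Å at the product end of the path.

Next the energy, with its convention: barriers are counted from the minimum at the reactant end of the path; unless something else is named they are given in electronic energy, in the gas phase, at M06-2X/def2-TZVP//B3LYP-D3(BJ)/def2-SVP. Closing the ring costs a 28.9 kcal/mol barrier in electronic energy above the minimum at the reactant end of the path at M06-2X/def2-TZVP//B3LYP-D3(BJ)/def2-SVP in the gas phase. On that height, the blind forecast of 22.0 kcal/mol for the barrier in electronic energy above the minimum at the reactant end of the path at M06-2X/def2-TZVP//B3LYP-D3(BJ)/def2-SVP in the gas phase was 6.9 kcal/mol too low. The closure comes with a -9.9 kcal/mol reaction energy in electronic energy between the minima at the two ends of the path at M06-2X/def2-TZVP//B3LYP-D3(BJ)/def2-SVP in the gas phase.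

The remaining question is where on the path the saddle point lies. A note on terms: by bond order is meant the Wiberg bond order in the IAO basis, by charge the IAO charge, at B3LYP-D3(BJ)/def2-SVP. The new bond shows a C1-C7 bond order of 0.44 at the transition state, and C1-C7 has made 42% of its change in bond order. The three other ring bonds show a C4-C7 bond order of 1.33, a C4-C8 bond order of 1.38 and a C8-C1 bond order of 1.37. As to position, the blind forecast that the transition state would be central holds: the transition state is central.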